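How high is the barrier of this formyl shift, and does the step go with its class?

Let us start with the groups on and next to the reacting atoms, in the reaction as drawn: `O=[CH:4][C:1](=O)/[CH:6]=[CH:5]/O>>O=[CH:4][C@H:5](O)[CH:6]=[C:1]=O`. By its class are meant the steps of two public data sets, computed anew, that share its pattern of bonds formed, broken and changed in order between the same elements.

The reactant is a chain of four carbons. C4 is an aldehyde carbon, bearing its oxygen and one hydrogen, and it is bonded to C1. C1 is a ketone carbon, so the C1-C4 bond joins two carbonyl carbons. C1 also carries C6, which bears one hydrogen and is joined by a double bond to C5. C5 bears one hydrogen and a hydroxyl group, and that end of the chain is an enol. As drawn, C1 and the hydroxyl group stand trans across the double bond.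

Now take the changes. C1-C4 breaks and C4-C5 forms, and this carries the formyl group whole from C1 to C5, across C6. In the same step C5-C6 drops to a single bond and C1-C6 rises to a double bond. No hydrogen changes its atom. At the saddle point the reacting atoms C1, C4, C5 and C6 form a ring of four atoms.

The product is a ketene: C1 now has double bonds to its oxygen and to C6. C5 is a new stereocentre, bearing the formyl group beside its hydroxyl group and its hydrogen.

Electronic energies in the gas phase, barriers from the minimum at the reactant end of the path; both levels on geometries from B3LYP-D3(BJ)/def2-SVP.

66.4 kcal/mol at B3LYP/def2-SVP, 65.9 kcal/mol at B3LYP-D3(BJ)/def2-SVP: this step's barrier moves by -0.5 kcal/mol between the two.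

For that change the class's median is -0.4 kcal/mol over 808 steps computed alike; eight of ten lie between -1.4 kcal/mol and +0.4 kcal/mol; this step lies inside that span.

Between B3LYP/def2-SVP and B3LYP-D3(BJ)/def2-SVP the class's median move is small, -0.4 kcal/mol: on a next step of this class computed alike it is the allowance that counts: 1.0 kcal/mol around the barrier at B3LYP/def2-SVP with the median added, as in eight of ten or more of these steps.

On this step itself 66.4 kcal/mol with the median added gives 66.0 kcal/mol, 0.1 kcal/mol from the 65.9 kcal/mol at B3LYP-D3(BJ)/def2-SVP: within that allowance; taken as it is, the barrier at B3LYP/def2-SVP misses that at B3LYP-D3(BJ)/def2-SVP by 0.5 kcal/mol; this step is itself among the 808 steps counted.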